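`CC(C)/[CH:9]=[S+:2]/[O-:1].C1CC([CH:3]=[CH2:7])C1`

C9-C3 and O1-C7 are the two bonds that have to be made in `CC(C)/[CH:9]=[S+:2]/[O-:1].C1CC([CH:3]=[CH2:7])C1>>CC(C)[C@@H:9]1[S:2][O:1][CH2:7][C@@H:3]1C1CCC1`. Nothing is broken outright. C9-S2 drops to a single bond, and C3-C7 drops to a single bond. The step drawn here, read from left to right, is a 1,3-dipolar cycloaddition of a sulfine (a thiocarbonyl oxide) to an alkene.

Take the left side of the scheme piece by piece. In `CC(C)/[CH:9]=[S+:2]/[O-:1]`, C9 carries an isopropyl group and one hydrogen and is double-bonded to S2. S2 carries the formal positive charge, and O1, single-bonded to S2, carries the formal negative charge. The other partner, `[CH2:7]=[CH:3]C1CCC1`, is a terminal alkene. C7 is its methylene end, and C3 is the alkene carbon that bears the cyclobutane ring, a ring of four carbons that is not touched in the bond changes.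

Now read the right side. In `CC(C)[C@@H:9]1[S:2][O:1][CH2:7][C@@H:3]1C1CCC1`, C9, S2, O1, C7 and C3 are linked in a ring of five atoms, and no formal charges remain. The isopropyl group stays on C9 and the cyclobutane ring stays on C3, and those two carbons are neighbours in the new ring. O1 is now bonded to the methylene carbon C7, and S2 stands between C9 and O1. The calculation follows the endo path, with the reacting atoms forming a ring of five atoms at the transition state.

Anyone planning this reaction wants three things from the calculation. Where along the path does the transition state lie? How high is the climb to it? And do the two new bonds change together or one after the other?

For what comes next, the level is B3LYP-D3(BJ)/def2-SVP in the gas phase and the energies are given in electronic energy, unless something else is named; a barrier is counted from the complex of the two partners. By bond order is meant the Wiberg bond order in the IAO basis.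

Begin on the reactant side and look at how far C9 stands from C3 and O1 from C7. At 4% of the stretch of the path in which the bonds change the electronic energy at B3LYP-D3(BJ)/def2-SVP in the gas phase is 9.1 kcal/mol above the complex of the two partners, with C9-C3 at 2.71 Å (bond order 0.06), O1-C7 at 2.59 Å (0.06).

Now go on along the path to the place of the transition state. The transition state comes at 49% of the stretch of the path in which the bonds change, and judged by how far the bond changes have come, the transition state is early. The same two pairs of atoms are the thing to look at next. At 51% of the stretch of the path in which the bonds change the electronic energy at B3LYP-D3(BJ)/def2-SVP in the gas phase is 18.6 kcal/mol above the complex of the two partners, with C9-C3 at 2.22 Å (bond order 0.40), O1-C7 at 2.11 Å (0.37). The point at 51% of that stretch is not the path's end: its energy stands 50.2 kcal/mol above the minimum at the product end of the path. The step has a -31.6 kcal/mol reaction energy in electronic energy between the minima at the two ends of the path at B3LYP-D3(BJ)/def2-SVP in the gas phase.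

How high is the climb to the transition state? The calculation gives a barrier of 18.6 kcal/mol in electronic energy above the complex of the two partners at B3LYP-D3(BJ)/def2-SVP in the gas phase. Beside that stands a barrier of 26.1 kcal/mol in electronic energy above the complex of the two partners at ωB97M-V/def2-TZVP//B3LYP-D3(BJ)/def2-SVP in the gas phase.

That leaves the order of the two new bonds. The place to look is where each of them stands midway through its change. C9-C3 is half changed at 56% of the stretch of the path in which the bonds change, and O1-C7 is half changed at 59% of that stretch. Along the path C9-C3 and O1-C7 change together, and the path runs in one stage. A basis as small as def2-SVP describes oxidised sulfur poorly. With the geometries unchanged, a better level, ωB97M-V/def2-TZVP, gives this step a reaction energy of -26.8 kcal/mol.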